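A: The forecaster could see the structures, the bonds that change, the level and the medium. It could see no number of the calculation. The step as drawn is `C[N+:9](C)([CH2:8][C:1](F)=[CH2:5])[O-:7]>>C[N:9](C)[O:7][CH2:5][C:1](F)=[CH2:8]`.

B: Read the drawing for me.

A: The step drawn here, read from left to right, is a [2,3]-Meisenheimer rearrangement of an allylic amine oxide.

B: Which atoms are involved?

A: On the left, N9 carries two methyl groups, O7 and C8. N9 has a formal plus charge and O7 a formal minus charge. C8 is joined to C1, C1 bears the fluorine, and C1 is double-bonded to C5. On the right, O7 is joined to N9 and to C5, and both formal charges are gone. C5-O7 forms and C8-N9 breaks. C1-C8 rises to a double bond, and C5-C1 drops to a single bond.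

B: What did the forecaster reason from that?

A: The forecaster reasoned that the product would relieve the charge separation across the nitrogen-oxygen bond. It concluded that a step with so large a driving force should have an early transition state.

B: And the geometry of that point?

A: The breaking C8-N9 should be stretched only modestly, and the forming C5-O7 should still be long. The forecaster expected C8-N9 to stand slightly longer than C5-O7.

B: What about the height of the barrier?

A: The forecaster reasoned that the oxide oxygen would be strongly nucleophilic and that the ammonium nitrogen would be an excellent leaving group. It expected both to keep the barrier down. The fluorine on C1 should mildly assist the approach of O7 at C5.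

B: Take the geometry now and the energies after it. How long is the breaking bond in the reactant?

A: The optimised structure has C8-N9 at 1.54 Å at the reactant end of the path.

B: And at the saddle point?

A: The calculation has C8-N9 at 2.23 Å at the transition state. The forecast of 2.10 Å for C8-N9 came out 0.13 Å too short, which counts as a hit.

B: Now the forming bond.

A: The same structure has C5-O7 at 2.20 Å. The forecast of 2.05 Å for C5-O7 came out 0.15 Å too short, which counts as a hit. The other end of the path has C5-O7 at 1.41 Å at the product end of the path.

B: Lengths alone leave open how far each bond has come. What do the bond orders say?

A: The charges are IAO charges and the bond orders are of Wiberg's kind, in the IAO basis, at B3LYP-D3(BJ)/def2-SVP. The saddle point has a bond order of 0.31 for C5-O7 at the transition state and a bond order of 0.30 for C8-N9. Across the three carbons the optimised geometry has a bond order of 1.42 for C1-C8 and a bond order of 1.49 for C5-C1.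

B: And the charges on the two heteroatoms?

A: O7 carries a charge of -0.71 e on O7 at the reactant end of the path, then a charge of -0.44 e on O7 at the transition state. N9 carries a charge of 0.29 e on N9 at the reactant end of the path, then a charge of 0.16 e on N9 at the transition state.

B: Put the bond changes on a scale for me.

A: C5-O7 has made 31% of its change in bond order. C8-N9 has made 65% of its change in bond order. At the transition state, C8-N9 is further along than C5-O7. On average the two forming and breaking bonds stand at 48% of their change in bond order at the transition state. The blind forecast that the transition state would be early does not hold: the transition state is central.

B: Then the energies.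

A: What follows is electronic energy at ωB97M-V/def2-TZVP on geometries from B3LYP-D3(BJ)/def2-SVP in the gas phase, with each barrier counted from the minimum at the reactant end of the path, wherever nothing else is named.

B: What separates the two ends of the path?

A: The step comes with a -13.4 kcal/mol reaction energy between the minima at the two ends of the path, in electronic energy at ωB97M-V/def2-TZVP//B3LYP-D3(BJ)/def2-SVP in the gas phase.

B: And the climb to the saddle point?

A: The calculation gives a barrier of 23.7 kcal/mol above the minimum at the reactant end of the path, in electronic energy at ωB97M-V/def2-TZVP//B3LYP-D3(BJ)/def2-SVP in the gas phase. The blind forecast of 21.0 kcal/mol for the barrier in electronic energy above the minimum at the reactant end of the path at ωB97M-V/def2-TZVP//B3LYP-D3(BJ)/def2-SVP in the gas phase came out 2.7 kcal/mol too low.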